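Question: how high is the barrier of the step below, and what becomes of that number when the kind of energy, the level of theory and the medium are varied?

The reaction as drawn is `C[C:10]#[N+:7][C-:5](C1CCC1)[CH:1]=[C:3](C)[CH3:8]>>C/[CH:10]=[N:7]/[C:5](C1CCC1)=[CH:1]\[C:3](C)=[CH2:8]`. C10 is the nitrile carbon; it carries a methyl group and is joined to N7, which bears the positive formal charge. C5 bears the negative formal charge and carries a cyclobutyl group and the vinyl carbon C1. C1 is double-bonded to C3, and C3 carries two methyl groups. One of these is the methyl group of C8, which holds H8. The bond H8-C10 forms and H8-C8 breaks. In the same step C8-C3 rises to a double bond, C3-C1 drops to a single bond, C1-C5 rises to a double bond and N7-C10 drops from a triple to a double bond.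

The step drawn here, read from left to right, is a [1,6] shift of hydrogen from a methyl group, cis to the dipole on the far carbon of the vinyl group, to the nitrile carbon of a C-vinyl nitrile ylide, giving a 2-azatriene.

How high is the saddle point between these two minima, and how far does its height depend on the way it is quoted?

Unless the sentence names something else, read every energy as electronic energy at ωB97M-V/def2-TZVP on geometries from B3LYP-D3(BJ)/def2-SVP in the gas phase and every barrier as measured from the reactant at its lowest located minimum. On that footing the step has a barrier of 14.2 kcal/mol in electronic energy above the reactant at its lowest located minimum at ωB97M-V/def2-TZVP//B3LYP-D3(BJ)/def2-SVP in the gas phase.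

Now the kinds of energy. Zero-point energy brings a barrier of 11.7 kcal/mol in electronic energy with zero-point energy above the reactant at its lowest located minimum at ωB97M-V/def2-TZVP//B3LYP-D3(BJ)/def2-SVP in the gas phase. Enthalpy brings a barrier of 10.9 kcal/mol in enthalpy above the reactant at its lowest located minimum at ωB97M-V/def2-TZVP//B3LYP-D3(BJ)/def2-SVP in the gas phase. The free energy of activation is the difference in Gibbs free energy between the saddle point and the reactant, the quantity that enters the rate constant of transition state theory. For this step the calculation places a barrier of 13.0 kcal/mol in free energy (harmonic, 1 atm) above the reactant at its lowest located minimum at ωB97M-V/def2-TZVP//B3LYP-D3(BJ)/def2-SVP in the gas phase. The treatment of the low modes brings a barrier of 12.5 kcal/mol in free energy (low modes after Grimme, 1 atm) above the reactant at its lowest located minimum at ωB97M-V/def2-TZVP//B3LYP-D3(BJ)/def2-SVP in the gas phase. The standard state comes next, with a barrier of 12.5 kcal/mol in free energy (low modes after Grimme, 1 M) above the reactant at its lowest located minimum at ωB97M-V/def2-TZVP//B3LYP-D3(BJ)/def2-SVP in the gas phase.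

What of the level of theory? Keeping the structures of the saddle point and of the minima on both sides as B3LYP-D3(BJ)/def2-SVP gave them, the barrier in electronic energy above the reactant at its lowest located minimum in the gas phase is 11.2 kcal/mol at B3LYP-D3(BJ)/def2-SVP, 15.0 kcal/mol at M06-2X/def2-TZVP, 9.4 kcal/mol at PBE0-D3(BJ)/def2-SVP, 13.3 kcal/mol at ωB97X-D/6-311+G(d,p) and 14.2 kcal/mol at ωB97M-V/def2-TZVP.

Two continuum solvents come last. In the first, the barrier, counted from the reactant at its lowest located minimum, rises by 1.3 kcal/mol on the way from the gas phase into the SMD (solvation model based on density) continuum model of toluene, at B3LYP-D3(BJ)/def2-SVP, in electronic energy. In the second, the barrier, counted from the reactant at its lowest located minimum, rises by 2.0 kcal/mol on the way from the gas phase into the SMD (solvation model based on density) continuum model of acetonitrile, at B3LYP-D3(BJ)/def2-SVP, in electronic energy.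

The step leads to `C=C(C)/C=C(\N=C\C)C1CCC1`. The path shows a -18.8 kcal/mol reaction energy in electronic energy between the minima at the two ends of the path at B3LYP-D3(BJ)/def2-SVP in the gas phase. It also shows a -24.3 kcal/mol reaction energy in electronic energy between the minima at the two ends of the path at ωB97M-V/def2-TZVP//B3LYP-D3(BJ)/def2-SVP in the gas phase.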